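`C[N+:2](C)([C@H:1](c1ccccn1)[CH:5]=[CH2:9])[O-:3]`

Two methyl groups, the oxygen O3 and the carbon C1 sit on the nitrogen N2 of the reactant in `C[N+:2](C)([C@H:1](c1ccccn1)[CH:5]=[CH2:9])[O-:3]>>C[N:2](C)[O:3][CH2:9]/[CH:5]=[CH:1]/c1ccccn1`. As drawn, from left to right, this step is a [2,3]-Meisenheimer rearrangement of an allylic amine oxide. N2 bears a formal positive charge and O3 a formal negative charge. C1 is a stereocentre: besides N2 it carries one hydrogen, a pyridine ring joined through the ring carbon next to the ring nitrogen, and a vinyl group made up of C5 and the terminal methylene carbon C9. The carbon-oxygen bond C9-O3 forms, and C1-N2 breaks. C5-C1 rises to a double bond, while C9-C5 drops to a single bond. The product is a neutral open chain in which N2 is bonded to O3, O3 to C9, C9 to C5 and C5 to C1. Its double bond is drawn trans, with C9 and the pyridine ring on opposite sides, and C1 is no longer a stereocentre. Barriers are told in electronic energy, at B3LYP-D3(BJ)/def2-SVP; as its zero a barrier has the reactant at its lowest located minimum; nothing was optimised in a solvent model: the gas-phase geometries are kept, and the energy in such a model is computed on them as they are. From the gas phase to a conductor-like polarizable continuum model of toluene this step's barrier goes from 6.5 kcal/mol to 7.0 kcal/mol, and the shift is +0.5 kcal/mol. With 91 steps of this class counted, the median of the shifts is +2.4 kcal/mol, and +1.1 kcal/mol to +3.1 kcal/mol is the span of eight in ten; this step belongs to those counted and lies below that span. Turning to a further step of this class, to get the barrier in the conductor-like model of toluene, add 2.4 kcal/mol to the one in the gas phase; the margin on that is 1.3 kcal/mol (so far does the span reach from its median); the margin takes up the spread of the shift: how near a continuum model comes to a real solvent is another matter; with 1.3 kcal/mol of margin on 2.4 kcal/mol, eight cases of ten share the sign of the shift, while its size runs from +1.1 kcal/mol to +3.1 kcal/mol: which way is settled, how far is not. Worked through for this step, 6.5 kcal/mol plus 2.4 kcal/mol equals 8.9 kcal/mol; the calculation in the conductor-like model of toluene gives 7.0 kcal/mol; the gap, 1.9 kcal/mol, lies outside the margin; had nothing been added, only 0.5 kcal/mol would lie between the two: this step is served better without the rule.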